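The bonds to be made and broken are read by their atom labels from the reaction as drawn: `[F:7][C:9][F:2].CC(C)(OC(F)(F)F)[C:1]#[CH:3]>>CC(C)(OC(F)(F)F)[C:1]1=[CH:3][C@@:9]1([F:7])[F:2]`. The step drawn here, read from left to right, is an addition of a singlet carbene to an alkyne (a cyclopropene forms). C9-C3 and C9-C1 are the two bonds that form, and the drawing shows none that breaks. On the left stand two molecules. One is difluorocarbene, `[F:7][C:9][F:2]`, whose carbon C9 carries F7 and F2 and nothing else. The other is a terminal alkyne, `[CH:3]#[C:1]C(C)(C)OC(F)(F)F`, with a triple bond between C1 and C3. C3 is the end of the alkyne and carries one hydrogen. C1 carries a carbon that bears two methyl groups and an oxygen, and that oxygen bears a trifluoromethyl group. On the right stands one molecule, `CC(C)(OC(F)(F)F)[C:1]1=[CH:3][C:9]1([F:7])[F:2]`, which has a three-membered ring. Between C1 and C3 the product has a double bond, where the alkyne has its triple bond. C9 has two bonds on the left and four on the right, the new ones going to C1 and C3. Each reaction energy is taken between the separate, relaxed molecules of the two sides; the two levels differ in how the energy is computed, not in the structures: the geometries are those of B3LYP-D3(BJ)/def2-SVP; all energies are electronic energies in the gas phase. From B3LYP-D3(BJ)/def2-SVP to B3LYP-D3(BJ)/def2-TZVP this step's reaction energy goes from -58.8 kcal/mol to -51.1 kcal/mol: the reaction energy shifts by +7.7 kcal/mol. In this class, with 239 steps counted, shifts run from +6.8 kcal/mol to +9.2 kcal/mol in eight cases of ten, with a median of +8.1 kcal/mol; among those counted, this step lies inside that span. On a further step of the class, add 8.1 kcal/mol to its reaction energy at B3LYP-D3(BJ)/def2-SVP to estimate the one at B3LYP-D3(BJ)/def2-TZVP, with a margin of 1.3 kcal/mol, as far as that span reaches from the median; the margin tells how well the one level can stand in for the other in this class, not how accurate either is. On this step: -58.8 kcal/mol plus 8.1 kcal/mol gives -50.7 kcal/mol; the value computed at B3LYP-D3(BJ)/def2-TZVP is -51.1 kcal/mol, a gap of 0.4 kcal/mol, inside the margin.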